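The question is how high the barrier of the step below stands, and which kind of energy and which starting point lie behind that number.

In `FC(F)(F)/[CH:5]=[CH:8]/[CH:4]=[CH2:3].Fc1c(F)c(F)c(C[CH:6]=[O:7])c(F)c1F>>Fc1c(F)c(F)c(C[C@@H:6]2[CH2:3][CH:4]=[CH:8][C@@H:5](C(F)(F)F)[O:7]2)c(F)c1F`, the trifluoromethyl group sits on C5, at one end of the conjugated chain, and C3 is the bare methylene end at the other. C6 is the aldehyde carbon, double-bonded to O7, and a methylene links it to the pentafluorophenyl ring. Two bonds form, C3-C6 and C5-O7, and a six-membered ring closes. C6-O7 drops to a single bond, C3-C4 and C8-C5 drop to single bonds, and C4-C8 rises to a double bond. The step drawn here, read from left to right, is a hetero-Diels-Alder reaction of a diene with a heterodienophile. The saddle point is an exo one, with the reacting atoms in a ring of six.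

How high does that saddle point stand above the two molecules? How far does the number move from one kind of energy to the next? And how far does it move when the count starts from the complex of the two?

Energies are given in electronic energy at ωB97M-V/def2-TZVP//B3LYP-D3(BJ)/def2-SVP in the gas phase and a barrier is counted from the separated molecules, unless something else is named. The calculation finds a barrier that comes to 26.7 kcal/mol in electronic energy above the separated molecules at ωB97M-V/def2-TZVP//B3LYP-D3(BJ)/def2-SVP in the gas phase.

Now the kinds of energy, in turn. Zero-point vibration enters and next comes a barrier that comes to 29.0 kcal/mol in electronic energy with zero-point energy above the separated molecules at ωB97M-V/def2-TZVP//B3LYP-D3(BJ)/def2-SVP in the gas phase. The enthalpy scale shows a barrier that comes to 27.9 kcal/mol in enthalpy above the separated molecules at ωB97M-V/def2-TZVP//B3LYP-D3(BJ)/def2-SVP in the gas phase. With every vibration harmonic, the free energy shows a barrier that comes to 43.9 kcal/mol in free energy (harmonic, 1 atm) above the separated molecules at ωB97M-V/def2-TZVP//B3LYP-D3(BJ)/def2-SVP in the gas phase.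

The treatment of low modes after Grimme gives each vibration an entropy between that of a harmonic oscillator and that of a free rotor, nearer the rotor the softer the vibration, while zero-point energy and enthalpy stay harmonic. That treatment brings a barrier that comes to 44.9 kcal/mol in free energy (low modes after Grimme, 1 atm) above the separated molecules at ωB97M-V/def2-TZVP//B3LYP-D3(BJ)/def2-SVP in the gas phase.

The standard state is the remaining choice. Its change brings a barrier that comes to 42.0 kcal/mol in free energy (harmonic, 1 M) above the separated molecules at ωB97M-V/def2-TZVP//B3LYP-D3(BJ)/def2-SVP in the gas phase. With the low modes after Grimme, the same change brings a barrier that comes to 43.0 kcal/mol in free energy (low modes after Grimme, 1 M) above the separated molecules at ωB97M-V/def2-TZVP//B3LYP-D3(BJ)/def2-SVP in the gas phase.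

From where is the barrier counted? Two partners offer two zeros, the separated molecules and the complex that they form. Counted from the complex, the step has a barrier that comes to 29.8 kcal/mol in electronic energy above the complex of the two partners at ωB97M-V/def2-TZVP//B3LYP-D3(BJ)/def2-SVP in the gas phase. The free energy from that zero, with the low modes after Grimme, shows a barrier that comes to 33.8 kcal/mol in free energy (low modes after Grimme, 1 M) above the complex of the two partners at ωB97M-V/def2-TZVP//B3LYP-D3(BJ)/def2-SVP in the gas phase.

What is the distance between the two zeros? Counted from the complex of the two partners the barrier in electronic energy at B3LYP-D3(BJ)/def2-SVP in the gas phase is 6.3 kcal/mol higher than counted from the separated molecules. Keep basis-set superposition in mind: with a double-zeta basis, partners that sit close use each other's basis functions, so the complex and the saddle point both come out a few kcal/mol too low relative to the separated molecules.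

Where does the step lead? The zero for this last question is the minimum at the reactant end of the path, a starting point of its own. The step has a -22.8 kcal/mol reaction energy in electronic energy between the minima at the two ends of the path at B3LYP-D3(BJ)/def2-SVP in the gas phase. It also has a -26.0 kcal/mol reaction energy in electronic energy between the minima at the two ends of the path at ωB97M-V/def2-TZVP//B3LYP-D3(BJ)/def2-SVP in the gas phase.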